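Student: I keep meeting barriers quoted at different levels of theory; how far does the number for one cycloaddition differ from level to level?

Tutor: Let us begin with the bonds. In the reaction `CCS/[CH:9]=[CH:2]/[CH:7]=[CH2:8].O=C[CH:1]=[CH2:5]>>CCS[C@H:9]1[CH:2]=[CH:7][CH2:8][C@H:1](C=O)[CH2:5]1` two bonds are new: C8-C1 forms and C9-C5 forms. No bond is lost outright. In the drawn structures C8-C7 drops to a single bond, C2-C9 drops to a single bond, and C1-C5 drops to a single bond, while C7-C2 rises to a double bond. The diene `[CH2:8]=[CH:7]/[CH:2]=[CH:9]/SCC` carries an ethylthio group on C9. Its partner `[CH2:5]=[CH:1]C=O` carries the aldehyde group on C1. The product `CCS[C@H:9]1[CH:2]=[CH:7][CH2:8][C@H:1](C=O)[CH2:5]1` holds a ring of six carbon atoms as drawn, with the sulfur substituent on C9 and the aldehyde group on C1.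

At the saddle point the reacting atoms form a ring of six atoms, the approach is exo, and the diene is s-cis. The saddle point and the minima on both sides were optimised at B3LYP-D3(BJ)/def2-SVP in the gas phase. Every other level enters as a single point on those geometries.

What is open, then? How high is the barrier at the geometry's own level? What does each of the three other levels do to it?

A convention comes before any energy: energies are given in electronic energy at B3LYP-D3(BJ)/def2-SVP in the gas phase, unless something else is named, and a barrier is counted from the separated molecules.

I take the shifts before the barriers, one level after another. Turning to the Minnesota level, set against B3LYP-D3(BJ)/def2-SVP, M06-2X/6-31G(d)//B3LYP-D3(BJ)/def2-SVP raises the barrier, counted from the separated molecules, by 2.3 kcal/mol, both in electronic energy in the gas phase. Next come the two range-separated levels. Set against B3LYP-D3(BJ)/def2-SVP, ωB97X-D/def2-SVP//B3LYP-D3(BJ)/def2-SVP raises the barrier, counted from the separated molecules, by 4.2 kcal/mol, both in electronic energy in the gas phase. Set against B3LYP-D3(BJ)/def2-SVP, ωB97M-V/def2-TZVP//B3LYP-D3(BJ)/def2-SVP raises the barrier, counted from the separated molecules, by 7.5 kcal/mol, both in electronic energy in the gas phase.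

Now the barriers themselves, in the same order of levels. The starting value for this saddle point is a barrier of 10.2 kcal/mol in electronic energy above the separated molecules at B3LYP-D3(BJ)/def2-SVP in the gas phase. The single point that comes next yields a barrier of 12.5 kcal/mol in electronic energy above the separated molecules at M06-2X/6-31G(d)//B3LYP-D3(BJ)/def2-SVP in the gas phase. After that the calculation finds a barrier of 14.3 kcal/mol in electronic energy above the separated molecules at ωB97X-D/def2-SVP//B3LYP-D3(BJ)/def2-SVP in the gas phase. The remaining level returns a barrier of 17.7 kcal/mol in electronic energy above the separated molecules at ωB97M-V/def2-TZVP//B3LYP-D3(BJ)/def2-SVP in the gas phase.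

You also asked about the other side of the step: where does the product lie? At the geometry's own level the step has a reaction energy in electronic energy between the separate, relaxed molecules of the two sides at B3LYP-D3(BJ)/def2-SVP in the gas phase that comes to -43.2 kcal/mol. The Minnesota single points yield a reaction energy in electronic energy between the separate, relaxed molecules of the two sides at M06-2X/6-31G(d)//B3LYP-D3(BJ)/def2-SVP in the gas phase that comes to -48.9 kcal/mol. Then comes a reaction energy in electronic energy between the separate, relaxed molecules of the two sides at ωB97X-D/def2-SVP//B3LYP-D3(BJ)/def2-SVP in the gas phase that comes to -50.9 kcal/mol. The list closes with a reaction energy in electronic energy between the separate, relaxed molecules of the two sides at ωB97M-V/def2-TZVP//B3LYP-D3(BJ)/def2-SVP in the gas phase that comes to -44.3 kcal/mol.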